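The case under discussion is the step `C1C[C@H]([C@H:6]([OH:2])[CH3:3])O1>>[CH4:3].C1C[C@H]([CH:6]=[O:2])O1`. Which of the bonds that form or break has come furthest when the transition state is reached?

As drawn, the starting molecule is a four-membered cyclic ether that carries a side chain on the ring carbon next to the ring oxygen. That side chain is a secondary alcohol. Its carbinol carbon is C6, which holds the hydroxyl oxygen O2, the methyl carbon C3, one hydrogen of its own and the link to the ring. H2 is the hydroxyl hydrogen on O2. On the product side the methyl group appears as methane and the side chain as an aldehyde group. Two bonds break, O2-H2 and C3-C6, and one bond forms, C3-H2. C6-O2 rises to a double bond. The ether ring is drawn alike on both sides of the arrow. The reacting atoms H2, O2, C6 and C3 close a ring of four atoms at the transition state.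

A word on the ends of the computed path is needed for what comes next: at the product end of the path the product molecules lie side by side in one complex.

In e, and in the order reactant end of the path, transition state, product end, the named atoms bear these IAO charges, at B3LYP-D3(BJ)/def2-SVP: H2 0.33, 0.38, 0.14; O2 -0.54, -0.65, -0.35; C6 0.10, 0.22, 0.25; C3 -0.40, -0.56, -0.54.

Three of the four named atoms deserve comment. O2 is the hydroxyl oxygen, placed between H2 and the carbinol carbon, and it ends as the oxygen of the aldehyde; O2 is more negative at the transition state than at either end of the path: by 0.11 e than at the reactant end, by 0.30 e than at the product end. C3 is the carbon of the departing methyl group, bonded at the start to C6 and to three hydrogens of its own, and among the named atoms C3 has become more negative by 0.16 e on the way to the transition state, more than any other. C6, its neighbour, is the carbon that becomes the aldehyde carbon while keeping its link to the ether ring, and among the named atoms C6 has become more positive by 0.12 e on the way to the transition state, more than any other.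

Reactant end of the path, transition state, product end: in that order, the Wiberg orders (IAO basis, at B3LYP-D3(BJ)/def2-SVP) of the bonds that change: C3-H2 0.00, 0.30, 0.98; O2-H2 0.85, 0.22, 0.00; C3-C6 1.00, 0.47, 0.00; C6-O2 0.97, 1.16, 1.94.

The opening question concerned the three bonds that are made or cut in the ring of four reacting atoms. In the calculation, of the bonds that form or break, O2-H2, which breaks, has come furthest at the transition state, 74% of its change in bond order, and C3-H2, which forms, least, 30%. O2-H2 is the bond of the hydroxyl group, and C3-H2 is the bond by which the same hydrogen is taken up into methane. What remains is the height of the saddle point, for which the calculation gives a barrier in electronic energy above the minimum at the reactant end of the path at ωB97M-V/def2-TZVP//B3LYP-D3(BJ)/def2-SVP in the gas phase that comes to 90.9 kcal/mol.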